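At the reactant end of the path stand the two molecules of the reaction as drawn: `C[C:7]#[N+:6][N-:9]c1ccc(C#N)cc1.C1C[C:8](=[O:2])C1>>C[C:7]1=[N:6][N:9](c2ccc(C#N)cc2)[C:8]2(CCC2)[O:2]1`. In `C[C:7]#[N+:6][N-:9]c1ccc(C#N)cc1`, C7 carries a methyl group and is joined to N6 by a triple bond; N6 bears a formal positive charge and is joined by a single bond to N9, which bears a formal negative charge and a benzene ring with a cyano group in the para position. Its partner, the ketone `C1C[C:8](=[O:2])C1`, has a ring of four carbon atoms, and C8, one member of that ring, is joined to O2 by a double bond. As drawn, from left to right, this step is a 1,3-dipolar cycloaddition of a nitrile imine to a carbonyl group. The two ends of the chain C7, N6, N9 meet the two atoms of the carbonyl group: C7 bonds to O2, and N9 bonds to C8. Two bonds form, C7-O2 and N9-C8. O2-C8 drops to a single bond, and C7-N6 drops to a double bond; N6-N9 is drawn single on both sides. In the product `C[C:7]1=[N:6][N:9](c2ccc(C#N)cc2)[C:8]2(CCC2)[O:2]1`, a ring of five atoms holds C7, N6, N9, C8 and O2, and C8 is also a member of the four-carbon ring, so the two rings share this one atom. C7 keeps its methyl group, N9 keeps its aryl ring, and the cyano group takes no part in the bonds that change. N6 and N9 carry no formal charge in the product.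

Here the level is B3LYP-D3(BJ)/def2-SVP in the gas phase, energies are told in electronic energy and a barrier is measured from the complex of the two partners, save where something else is named. Charges are IAO charges and bond orders are Wiberg bond orders in the IAO basis. The atoms to look at are C7 with O2 and N9 with C8. In the calculation, 3% of the way along the stretch of the path in which the bonds change, the electronic energy at B3LYP-D3(BJ)/def2-SVP in the gas phase lies 7.5 kcal/mol above the complex of the two partners; C7-O2 measures 2.41 Å (bond order 0.04), N9-C8 measures 2.56 Å (0.07). Where does the transition state lie? On the computed path, the transition state comes at 36% of the stretch of the path in which the bonds change. How high is the barrier there? The calculation gives a 13.6 kcal/mol barrier at B3LYP-D3(BJ)/def2-SVP in the gas phase, in electronic energy, above the complex of the two partners. Beside it stands a 13.6 kcal/mol barrier at ωB97M-V/def2-TZVP//B3LYP-D3(BJ)/def2-SVP in the gas phase, in electronic energy, above the complex of the two partners. How far have the two forming bonds come at the transition state? The two forming bonds have made 27% of their change in bond order at the transition state, on average: by that measure (under 40% early, over 60% late) it is early; where it lies on the way, in per cent of the stretch, is another measure. Along the path the bonds change in one stage.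

Then the bonds to look at are C7-O2 and N9-C8 once more. On the computed path, 97% of the way along the stretch of the path in which the bonds change, the electronic energy at B3LYP-D3(BJ)/def2-SVP in the gas phase lies 27.2 kcal/mol below the complex of the two partners; C7-O2 measures 1.38 Å (bond order 1.01), N9-C8 measures 1.63 Å (0.87). The point at 97% of that stretch is not the path's end: its energy stands 11.3 kcal/mol above the minimum at the product end of the path. The step as a whole carries a reaction energy of -38.5 kcal/mol at B3LYP-D3(BJ)/def2-SVP in the gas phase, in electronic energy, between the minima at the two ends of the path.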